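`FC(F)(F)[CH:9]=[CH2:7].Fc1ccc([C:2](=[O:8])[O:10][OH:6])cc1`

What can be read off before anything is computed? On the alkene, C9 bears a trifluoromethyl group and C7 is a bare methylene end. On the oxidant, O6 bears H6 and is bonded to O10, and O10 sits on the carbonyl carbon C2, which also holds O8 and a benzene ring with a fluorine at the position opposite C2. The whole step as drawn is `FC(F)(F)[CH:9]=[CH2:7].Fc1ccc([C:2](=[O:8])[O:10][OH:6])cc1>>FC(F)(F)[C@H:9]1[CH2:7][O:6]1.Fc1ccc([C:2]([OH:8])=[O:10])cc1`. The step drawn here, read from left to right, is an epoxidation of an alkene by a peracid (the Prilezhaev reaction). The drawing settles which bonds are at stake: C7-O6, C9-O6 and H6-O8 form, while O6-O10 and O6-H6 break.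

How hard should that be? From the structures one would expect a single cyclic arrangement to carry all these changes. The forecaster reasoned that the oxidant would act as an electrophile. It reasoned that the trifluoromethyl group on C9 would deplete the pi system of the alkene and would raise the barrier noticeably. The forecaster thought the fluorine on the ring would make the oxidant a somewhat better electrophile and would lower the barrier modestly. The forecaster reasoned that a weak oxygen-oxygen bond would be traded for two strong carbon-oxygen bonds, and it expected an exothermic step. It thought the trifluoromethyl group would barely alter that bookkeeping.

Before a number can be trusted, its terms have to be fixed: what follows is electronic energy at ωB97M-V/def2-TZVP on geometries from B3LYP-D3(BJ)/def2-SVP in the gas phase, with each barrier counted from the separated molecules, wherever nothing else is named. How high, then, is the saddle point? The calculation finds a barrier of 29.1 kcal/mol above the separated molecules, in electronic energy at ωB97M-V/def2-TZVP//B3LYP-D3(BJ)/def2-SVP in the gas phase. The blind forecast of 24.0 kcal/mol for the barrier in electronic energy above the separated molecules at ωB97M-V/def2-TZVP//B3LYP-D3(BJ)/def2-SVP in the gas phase lies 5.1 kcal/mol under the calculated value.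

Above what, though? Two partners offer two zeros: the separated molecules and the complex they form. A sceptic puts the same question to the complex, and the answer is a barrier of 34.1 kcal/mol above the complex of the two partners, in electronic energy at ωB97M-V/def2-TZVP//B3LYP-D3(BJ)/def2-SVP in the gas phase. How far apart do the two zeros lie? Counted from the complex of the two partners the barrier in electronic energy at B3LYP-D3(BJ)/def2-SVP in the gas phase is 7.7 kcal/mol higher than counted from the separated molecules. One caution: in a basis of this size each partner borrows the other's basis functions once the two are close, which lowers the complex and the transition state by a few kcal/mol against the separated molecules (basis-set superposition).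

The method is the next thing to question. What happens if the structures stay and only the method of the energy changes? One set of structures, the saddle point and the minima on both sides as optimised at B3LYP-D3(BJ)/def2-SVP, gives a barrier in electronic energy above the separated molecules in the gas phase of 17.8 kcal/mol at B3LYP-D3(BJ)/def2-SVP, 19.8 kcal/mol at B3LYP/6-31G(d), 15.9 kcal/mol at B3LYP-D3(BJ)/6-31G(d), 33.2 kcal/mol at M06-2X/def2-TZVP and 29.1 kcal/mol at ωB97M-V/def2-TZVP. How far does each of the other levels move from the level of the geometry? Going from B3LYP-D3(BJ)/def2-SVP to B3LYP/6-31G(d)//B3LYP-D3(BJ)/def2-SVP, in electronic energy in the gas phase, raises the barrier, counted from the separated molecules, by 2.0 kcal/mol, and going from B3LYP-D3(BJ)/def2-SVP to B3LYP-D3(BJ)/6-31G(d)//B3LYP-D3(BJ)/def2-SVP, in electronic energy in the gas phase, lowers the barrier, counted from the separated molecules, by 1.9 kcal/mol. Next, going from B3LYP-D3(BJ)/def2-SVP to M06-2X/def2-TZVP//B3LYP-D3(BJ)/def2-SVP, in electronic energy in the gas phase, raises the barrier, counted from the separated molecules, by 15.4 kcal/mol.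

One question remains: where does the step lead? The step comes with a reaction energy of -48.8 kcal/mol between the separate, relaxed molecules of the two sides, in electronic energy at ωB97M-V/def2-TZVP//B3LYP-D3(BJ)/def2-SVP in the gas phase. As for that end of the step, the blind forecast of -52.0 kcal/mol for the reaction energy in electronic energy between the separate, relaxed molecules of the two sides at ωB97M-V/def2-TZVP//B3LYP-D3(BJ)/def2-SVP in the gas phase lies 3.2 kcal/mol under the calculated value. The path yields a reaction energy of -54.4 kcal/mol between the minima at the two ends of the path, in electronic energy at ωB97M-V/def2-TZVP//B3LYP-D3(BJ)/def2-SVP in the gas phase. It also yields a reaction energy of -54.7 kcal/mol between the minima at the two ends of the path, in electronic energy at B3LYP-D3(BJ)/def2-SVP in the gas phase.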